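How much of the one new bond in this step exists at its transition state? The step is drawn as `C[C:1](=[CH2:2])[CH-:9][N+:5]#[C:7]c1cccc([N+](=O)[O-])c1>>C[C:1]1=[CH:9][N:5]=[C:7](c2cccc([N+](=O)[O-])c2)[CH2:2]1`. The step drawn here, read from left to right, is a 1,5-electrocyclisation of a C-vinyl nitrile ylide. On the left stands an open chain. C7 carries a nitrophenyl group and is triply bonded to N5, which bears the formal positive charge. C9 bears the formal negative charge and links N5 to C1. C1 carries a methyl group and is double-bonded to the methylene end, C2. The molecule on the right holds a five-membered ring with one nitrogen. The one bond that forms is C7-C2, and no bond breaks. As drawn, C1-C2 drops to a single bond, C9-C1 rises to a double bond, and C7-N5 drops to a double bond. Three questions open up. How close are C7 and C2 at the transition state? How far has each of the drawn changes moved there? Does charge shift on either end of the new bond?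

The optimised saddle point has C7-C2 measuring 2.46 Å at the transition state, set against C7-C2 measuring 1.51 Å at the product end of the path. By bond order is meant the Wiberg bond order in the IAO basis, by charge the IAO charge, at B3LYP-D3(BJ)/def2-SVP. The same structure shows a bond order of 0.30 for C7-C2 at the transition state, and C7-C2 has made 24% of its change in bond order. Along the chain it holds a bond order of 1.29 for C9-C1, a bond order of 1.57 for C1-C2 and a bond order of 1.85 for C7-N5. Next to the nitrogen stands a bond order of 1.42 for C9-N5. For the charges, the calculation has C7 with a charge of -0.05 e at the reactant end of the path and C7 with a charge of 0.02 e at the transition state. The methylene end appears as C2 with a charge of -0.32 e at the reactant end of the path and C2 with a charge of -0.33 e at the transition state. Where does this saddle point lie between reactant and product? The transition state is early, and the path runs in one stage.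

How high is the climb, and where does the step end? Unless something else is named, an energy here is an enthalpy at ωB97M-V/def2-TZVP on geometries from B3LYP-D3(BJ)/def2-SVP in the gas phase, and a barrier is counted from the reactant at its lowest located minimum. The reactant has to pass an 8.8 kcal/mol barrier in enthalpy above the reactant at its lowest located minimum at ωB97M-V/def2-TZVP//B3LYP-D3(BJ)/def2-SVP in the gas phase. The step ends with a reaction energy of -51.3 kcal/mol in enthalpy between the separate, relaxed molecules of the two sides at ωB97M-V/def2-TZVP//B3LYP-D3(BJ)/def2-SVP in the gas phase.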